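How high is the barrier of the step below, and what does its transition state look like?

Here is the reaction as drawn: `C1[C@@H](CCC[N:5]1C)COC(=O)C(c1ccccc1)(c1ccccc1)C.C=C[CH2:6][Br:2]>>C=C[CH2:6][N@@+:5]1(C)CCC[C@@H](COC(=O)C(C)(c2ccccc2)c2ccccc2)C1.[Br-:2]`.

In kind, the step is a halide displacement at carbon by a tertiary amine.

Now read the structures with me. The substrate holds a six-membered ring with one nitrogen in it. That nitrogen is N5, and it bears a methyl group. The ester side chain stands on the ring carbon next but one to N5. In the allyl bromide, C6 is the methylene carbon, and it carries Br2 and the vinyl group. Which bonds change? N5-C6 forms, and C6-Br2 breaks. In the product N5 carries four carbons and a formal positive charge, and Br2 is a bromide anion.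

What do you need to know about the transition state? Begin with the lengths of those two bonds. For the reactant, the calculation yields C6-Br2 at 1.96 Å in the path's first minimum. The saddle point shows lengths of 1.99 Å for N5-C6 and 2.56 Å for C6-Br2 at the saddle. The product has N5-C6 of length 1.52 Å in the path's last minimum.

A word on terms: GFN2-xTB provided both the charges and the Wiberg bond orders. What bond orders do N5-C6 and C6-Br2 have at the transition state? The computed structure has a bond order of 0.35 for N5-C6 in the transition state and a bond order of 0.44 for C6-Br2.

Which partner gives electrons? In the calculation, the substrate has given up charge at the transition state, and the allyl bromide has taken up charge at the saddle point.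

Now the height of the step. The source of structures and energies is a neural network potential, OrbMol v2. From here on, gas-phase free energy (298 K and 1 atm, low modes treated after Grimme) is meant, counted from the partners' complex, save where noted. How high is it, then? This step has a barrier of 25.9 kcal/mol. A single initial conformer stands behind the barrier. The potential imitates ωB97M-V/def2-TZVPD.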